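The reactant, `NC(=O)[C@H:8]1[CH:3]=[CH:9][CH2:5]1`, is a cyclobutene with one substituent, a primary amide group. The four ring carbons are the four labelled atoms. C8 bears the amide group and one hydrogen, and it is a stereocentre. C5 is the ring methylene and carries no substituent. C3 and C9 are the two alkene carbons, each with one hydrogen, and they share the only double bond of the ring. C8 is bonded to C3 and to C5, and C5 is bonded to C8 and to C9. The carbonyl carbon of the amide group is attached directly to C8, so the substituent stands on a reacting atom and on neither alkene carbon. Of the four ring bonds, C8-C5 is the one that touches no alkene carbon.

The reaction as drawn is `NC(=O)[C@H:8]1[CH:3]=[CH:9][CH2:5]1>>NC(=O)/[CH:8]=[CH:3]\[CH:9]=[CH2:5]`. The product, `[CH2:5]=[CH:9]/[CH:3]=[CH:8]\C(N)=O`, has no ring: it is an open chain of the four carbons in the order C8, C3, C9, C5, with two double bonds. C8-C5 breaks. C8-C3 rises to a double bond. C9-C5 rises to a double bond. C3-C9 drops to a single bond. One bond breaks and none forms between atoms that were unbonded, so the reactant and the product are isomers, and the step is the electrocyclic ring opening of a cyclobutene. No hydrogen changes its carbon. The amide group remains on C8, which is an alkene carbon in the product, and its own carbon-oxygen and carbon-nitrogen bonds are drawn alike on both sides. C5, the ring methylene of the reactant, is the terminal methylene of the chain in the product.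

No structure was relaxed in a solvent: each number there rests on single points at the gas-phase geometries and is set against the gas phase; energies are electronic, at B3LYP-D3(BJ)/def2-SVP, the barrier counted from the minimum at the reactant end of the path; 0.5 kcal/mol or less counts as about the same. For this ring opening the calculation finds a barrier of 33.8 kcal/mol in the gas phase. In acetonitrile the conductor-like model lowers the barrier by 0.5 kcal/mol and SMD raises it by 0.1 kcal/mol: both count as about the same as in the gas phase. In toluene the conductor-like model lowers the barrier by 0.3 kcal/mol and SMD raises it by 0.4 kcal/mol: both count as about the same as in the gas phase. Acetonitrile and toluene leave the barrier 0.2 kcal/mol apart, which counts as about the same, both in the conductor-like model. The charges are IAO charges. The labelled atoms are, as drawn, the four carbons of the cyclobutene ring, C8, C3, C9 and C5: C8-C5 breaks, C8-C3 and C9-C5 rise to double bonds, and C3-C9 drops to a single bond. The labelled atoms bear about as much charge, whatever its sign, at the transition state as at the reactant end of the path: within 0.10 e. Take the 8,461 steps computed alike whose labelled atoms bear about as much charge, signs aside, at the transition state, within 0.10 e: in every 100 of them acetonitrile in the conductor-like model lowers the barrier in 54, leaves it about the same in 33 and raises it in 13; this step is among the 33 with about the same barrier; in SMD acetonitrile leaves this step's barrier about the same.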